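In `N[c:8]1[cH:7][c:5](N)[nH][cH:2]1>>N[C:8]1=[CH:7][C@@:5]2(N)N[C@@H:2]12`, an amino group sits on C5, a second amino group sits on C8, and C7 and C2 each carry a hydrogen. A class here gathers steps in which the same bonds change; in this step a carbon-carbon bond forms, an aromatic carbon-carbon bond becomes a double bond, two aromatic carbon-carbon bonds become single bonds and two aromatic carbon-nitrogen bonds become single bonds; its fellow members are steps that start from one molecule, from two public data sets, recomputed here. The class takes in which changing bonds share an atom and leaves out all else in a structure; in size the members go up to 9 non-hydrogen atoms. The reactant is a pyrrole: a five-membered ring in which C5 and C2 are each bonded to the ring nitrogen, which bears a hydrogen, while C7 and C8 complete the ring. C7 stands between the two carbons that carry the amino groups, and C2 is bonded to C8. In a drawing with localised bonds, the reactant has double bonds at C5-C7 and C8-C2 and a single bond at C8-C7. C5 and C2 have no bond to each other in the reactant; in this step, C5-C2 forms across the ring. C5-C7 drops to a single bond, C8-C2 drops to a single bond, and C8-C7 rises to a double bond. The product is bicyclic: a three-membered ring of C5, C2 and the nitrogen shares the new bond with a four-membered ring of C5, C7, C8 and C2. C5 now bears the amino group, the nitrogen, C7 and C2, and C2 bears its hydrogen, the nitrogen, C8 and C5; each is a stereocentre as drawn. In this class one molecule passes through the saddle point; its barriers here are measured from the minimum at the reactant end of the path, at B3LYP-D3(BJ)/def2-SVP, gas phase, on that level's own geometries and harmonic frequencies. Zero-point energy is what a molecule's vibrations keep at absolute zero; a barrier takes in its change from starting point to saddle point. This step's barrier goes from 83.7 kcal/mol in electronic energy to 81.5 kcal/mol with zero-point energy: by -2.2 kcal/mol. In the 58 steps counted for this class the median correction is -2.4 kcal/mol, four in five from -2.9 kcal/mol to -1.6 kcal/mol; this step's correction lies inside that range. For a further step of the class: its electronic barrier less 2.4 kcal/mol, margin 0.8 kcal/mol: enough in at least four of five counted steps. Applied here the rule yields 81.3 kcal/mol, the calculation 81.5 kcal/mol; that leaves 0.2 kcal/mol, which is inside the margin.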